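`Br[c:4]1o[cH:9][cH:6][cH:2]1.NC(=O)[CH:1]=[CH2:3]>>NC(=O)[C@@H:1]1[C@H:9]2O[C@:4](Br)([CH:2]=[CH:6]2)[CH2:3]1`

`Br[c:4]1o[cH:9][cH:6][cH:2]1.O=C[CH:1]=[CH2:3]>>O=C[C@@H:1]1[C@H:9]2O[C@:4](Br)([CH:2]=[CH:6]2)[CH2:3]1`

The two reactions drawn here belong to one class: read from left to right, each is a Diels-Alder reaction.

One group is all that differs: C1 of the alkene partner carries a carbamoyl group in the carbamoyl member and a formyl group in the formyl member. So the dienophile is acrylamide in the carbamoyl member and acrolein in the formyl member. In both, its double bond is C3-C1, with C3 as the bare methylene end.

The diene is the same in both: a bromofuran, a five-membered ring of one oxygen and four carbons. Bromine sits on C4, next to the ring oxygen. Going round from C4, the carbons run C2, C6, C9, and C9 is bonded back to the oxygen.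

Two bonds form, C4-C3 and C9-C1, and no bond breaks outright. C3-C1 drops to a single bond. C4-C2 drops to a single bond. C6-C9 drops to a single bond. C2-C6 rises to a double bond.

Note for later: the varied group sits directly on C1, an atom that gains a bond.

Each product is an oxygen-bridged bicycle. Its six-membered carbon ring runs C4, C3, C1, C9, C6, C2, and the oxygen bridges C4 and C9. Bromine stays on bridgehead C4, and C3 is now a ring methylene.

For either member a barrier is the height above the separated molecules; each structure is optimised at B3LYP-D3(BJ)/def2-SVP, and the harmonic frequencies are computed on it at the same level; at 1.0 kcal/mol or less a gap counts as too close to call; the level and the medium stay the same throughout: B3LYP-D3(BJ)/def2-SVP, in the gas phase; for the free energies every molecule counts as an ideal gas at 1 atm and 298.15 K; the free energy, unlike the electronic energy, counts that two separate molecules give up free motion to reach one saddle point.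

In electronic energy one finds a barrier of 13.9 kcal/mol for the carbamoyl member and of 12.9 kcal/mol for the formyl member; with 1.0 kcal/mol between the two, the barriers are too close to call.

The carbamoyl member comes to a barrier of 28.6 kcal/mol in free energy, the formyl member to one of 27.4 kcal/mol; the formyl member's is the lower by 1.2 kcal/mol.

Going from electronic energy to free energy, the barrier of the carbamoyl member moves by +14.7 kcal/mol, that of the formyl member by +14.5 kcal/mol: the gap (the formyl member's barrier less the carbamoyl member's) goes from -1.0 kcal/mol to -1.2 kcal/mol and so moves by 0.2 kcal/mol.

For the 3,505 pairs counted in this class, which 3,749 reactions make up, a barrier's move has a median size of 15.0 kcal/mol, a gap's move one of 0.3 kcal/mol, and eight of ten gaps move by no more than 0.7 kcal/mol; of the 2,051 pairs whose gap is called in electronic energy, the order in free energy is the same in 1,832, the reverse in 1 and too close to call in 218; this pair is one of those counted.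

If a further pair of this class is in question, the gap in electronic energy stands for the gap in free energy, give or take 0.7 kcal/mol in eight cases of ten; the barriers themselves move at least twice as far: 15.0 kcal/mol in the median against 0.3 kcal/mol; how true the harmonic treatment is lies outside these numbers.

For this pair the gap's move is 0.2 kcal/mol: within the 0.7 kcal/mol that covers eight cases of ten; and an order that cannot be called in electronic energy is called in free energy: the lower barrier is the formyl member's.

How often such an estimate holds was counted on some computed cases of the class; for further cases it may hold less often.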